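What can be read off the drawing before any number is asked for? The reactant is `C[Si](C)(C)C[C@H:5]([CH:6]=[CH2:8])[O:9][C:1]#[N:2]`. C5 is a carbon with four different neighbours: a hydrogen, the oxygen O9, the vinyl carbon C6, and a methylene group that carries a trimethylsilyl group. O9 is joined to C1, and C1 is triply bonded to the terminal nitrogen N2. C6 is doubly bonded to the methylene end C8. The product is `C[Si](C)(C)C/[CH:5]=[CH:6]\[CH2:8][N:2]=[C:1]=[O:9]`. There the nitrogen sits on C8, and the oxygen is the free end of the cumulated unit. Two bonds carry the change of connectivity. N2-C8 forms. O9-C5 breaks. C5-C6 and C1-O9 rise to double bonds, C6-C8 drops to a single bond, and C1-N2 drops from a triple to a double bond. The atoms C5, C6, C8, N2, C1 and O9 make up a ring of six atoms at the transition state.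

What would one expect from this alone? The forecaster reasoned that a cyclic shift of this kind should need no intermediate, so the path would run in a single stage. The forecaster thought the cyanate unit would leave readily and that its nitrogen end would attack only gently. It reasoned that positive charge would build at C5 as the oxygen departs, and that the silicon two bonds away should stabilise that charge. The cleavage was therefore expected to run in front of the bond making. The forecaster judged the product to be the more stable isomer, so the saddle point should come early. It reasoned that the barrier would start from a low intrinsic value and that the silyl group would lower it further.

A sceptic needs conventions before numbers. For the energies, the level is B3LYP-D3(BJ)/def2-SVP in the gas phase and the energies are given in electronic energy, unless something else is named; a barrier is counted from the minimum at the reactant end of the path. For the bonds, by bond order is meant the Wiberg bond order in the IAO basis, by charge the IAO charge.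

Where do the atoms stand at the start of the stretch, and what has been paid by then? In the calculation, at 2% of the stretch of the path in which the bonds change the electronic energy at B3LYP-D3(BJ)/def2-SVP in the gas phase is 4.9 kcal/mol above the minimum at the reactant end of the path, with N2-C8 at 2.88 Å (bond order 0.02), O9-C5 at 1.61 Å (0.71).

How high is the top? The path passes over a barrier of 10.9 kcal/mol in electronic energy above the minimum at the reactant end of the path at B3LYP-D3(BJ)/def2-SVP in the gas phase. Does a second functional give the same figure? Single points on the same geometries yield a barrier of 15.8 kcal/mol in electronic energy above the minimum at the reactant end of the path at ωB97M-V/def2-TZVP//B3LYP-D3(BJ)/def2-SVP in the gas phase. On the height, the blind forecast of 22.0 kcal/mol for the barrier in electronic energy above the minimum at the reactant end of the path at B3LYP-D3(BJ)/def2-SVP in the gas phase came out 11.1 kcal/mol too high.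

Where on the path does that top lie? The transition state comes at 34% of the stretch of the path in which the bonds change. The blind forecast that the transition state would be early holds: judged by how far the bond changes have come, the transition state is early.

What do the two bonds look like beyond the saddle point, once the energy is back near its starting value? The thing to inspect is the nitrogen's distance to C8 against the oxygen's distance to C5. Computed there, at 74% of the stretch of the path in which the bonds change the electronic energy at B3LYP-D3(BJ)/def2-SVP in the gas phase is 0.6 kcal/mol below the minimum at the reactant end of the path, with N2-C8 at 1.90 Å (bond order 0.59), O9-C5 at 2.52 Å (0.05).

Which bond moves when? A fair measure is the place where each has done half of its change. O9-C5 reaches half of its change at 25% of the stretch of the path in which the bonds change. N2-C8 reaches half of its change at 67% of that stretch. Now the sequence: the blind forecast that O9-C5 would change before N2-C8 along the path holds: along the path N2-C8 lags behind O9-C5.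

One question remains, whether the path holds a pause between the two events. The forecast that the path would run in one stage holds: along the path the bonds change in one stage.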